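Fork to keep straight: the same two molecules go in, the alkyne `C[C:4]#[CH:6]` and the sulfenic acid `CC(C)C[S:2][OH:9]`, and the paths differ in which alkyne carbon takes sulfur and which takes the hydrogen. C4 carries the methyl group; C6 is the terminal carbon with its own hydrogen. Sulfur at more substituted carbon, as drawn: `C[C:4]#[CH:6].CC(C)C[S:2][OH:9]>>CC(C)C[S@@:2]([C:4](C)=[CH2:6])=[O:9]`. Here C4-S2 forms, C6-H9 forms and O9-H9 breaks. Sulfur at less substituted carbon, as drawn: `C[C:4]#[CH:6].CC(C)C[S:2][OH:9]>>CC(C)C[S@:2](/[CH:6]=[CH:4]/C)=[O:9]`. Here C6-S2 forms, C4-H9 forms and O9-H9 breaks. The products are `[CH2:6]=[C:4](C)[S@@:2](=[O:9])CC(C)C` and `C/[CH:4]=[CH:6]/[S@:2](=[O:9])CC(C)C`. In each one S2 still holds O9, now by a double bond where the sulfenic acid has a single bond, and C4 and C6 are joined by a double bond where the alkyne has a triple bond. The isobutyl group on S2 is a bystander in both drawings.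

Open questions for these notes. How long are the changing bonds at each transition state? How high is each barrier? How do the two reaction energies compare? Which charges and distances differ between the two saddle points?

Transition states next. One optimised saddle point shows lengths of 1.44 Å for C6-H9 and 2.39 Å for C4-S2 and 1.17 Å for O9-H9 at the transition state of the sulfur at more substituted carbon path. The other has lengths of 1.46 Å for C4-H9 and 2.34 Å for C6-S2 and 1.16 Å for O9-H9 at the transition state of the sulfur at less substituted carbon path. Mind the swap of labels when reading these two side by side: the carbon taking hydrogen on one path is the carbon taking sulfur on the other.

Now the heights. The level is ωB97M-V/def2-TZVP//B3LYP-D3(BJ)/def2-SVP in the gas phase, the energies are given in electronic energy and a barrier is counted from the separated molecules, unless something else is named. Both barriers come in one statement: going from the sulfur at more substituted carbon path to the sulfur at less substituted carbon path raises the barrier in electronic energy above the separated molecules at ωB97M-V/def2-TZVP//B3LYP-D3(BJ)/def2-SVP in the gas phase by 3.3 kcal/mol, from 13.8 kcal/mol to 17.1 kcal/mol. For the verdict, the sulfur at more substituted carbon path is favoured over the sulfur at less substituted carbon path, of the paths computed.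

What about the products, measured against the starting molecules? The reaction energy in electronic energy between the separate, relaxed molecules of the two sides at ωB97M-V/def2-TZVP//B3LYP-D3(BJ)/def2-SVP in the gas phase on the sulfur at more substituted carbon path, -29.9 kcal/mol, and that on the sulfur at less substituted carbon path, -29.6 kcal/mol, are about the same.

Next, the two saddle points, one question at a time. Charges are IAO charges and bond orders are Wiberg bond orders in the IAO basis, at B3LYP-D3(BJ)/def2-SVP. How do the bond that H9 leaves and the bond that H9 joins stand against each other? At the transition state of the sulfur at more substituted carbon path, O9-H9 and C6-H9 are about equally far along, and at the transition state of the sulfur at less substituted carbon path, O9-H9 and C4-H9 are about equally far along. Where does each saddle point sit along its path? The transition state is central in both paths. What do the two saddle points share? The two paths are about the same in the O9-H9 distance, the charge on O9 and the charge on H9, all at the transition state.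

The charges are where the two paths can be set side by side, and the two alkyne carbons come up here. The calculation has C6 with a charge of -0.36 e at the transition state of the sulfur at more substituted carbon path, beside C4 with a charge of -0.01 e. The other path shows C4 with a charge of -0.16 e at the transition state of the sulfur at less substituted carbon path, beside C6 with a charge of -0.23 e. Keep the swap in mind here too: each pair lists the hydrogen-taking carbon, then the sulfur-taking carbon. And at the sulfur atom, the charge on S2 at the transition state of the sulfur at more substituted carbon path, 0.58 e, is more negative than that at the transition state of the sulfur at less substituted carbon path, 0.62 e.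

One last pair of barriers to note down: the barrier in electronic energy above the separated molecules at B3LYP-D3(BJ)/def2-SVP in the gas phase on the sulfur at more substituted carbon path, 7.9 kcal/mol, is lower than that on the sulfur at less substituted carbon path, 11.3 kcal/mol.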